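`CC(=O)Oc1cc[c:5]([O:3]/[C:2](C(F)(F)F)=[N:4]/C)cc1>>CC(=O)Oc1cc[c:5]([N:4](C)[C:2](C(F)(F)F)=[O:3])cc1`

`C/[N:4]=[C:2](\C(F)(F)F)[O:3][c:5]1ccc([N+](=O)[O-])cc1>>C[N:4]([C:2](C(F)(F)F)=[O:3])[c:5]1ccc([N+](=O)[O-])cc1`

Taken from left to right as drawn, each of the two reactions is a Chapman rearrangement.

One swap separates the two reactions: the acetoxy member carries an acetoxy group where the nitro member carries a nitro group. Left-hand side, for both members: one molecule, built around a benzene ring. Ring carbon C5 is bonded to O3, and O3 is singly bonded to C2. C2 carries a trifluoromethyl group and is double-bonded to N4, and N4 carries a methyl group. So on this side the ring is attached through oxygen, and nitrogen is the two-connected atom at the far end of the chain.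

Right-hand side, again one molecule per member, an isomer of its left-hand side: the ring is attached through nitrogen. N4 now has three single bonds, to C5, to C2 and to its methyl group, and C2 is a carbonyl carbon with O3 as its oxygen.

Bond changes, the same in both members: C5-N4 forms and C5-O3 breaks. Between the same atoms, O3-C2 rises to a double bond and C2-N4 drops to a single bond.

The swapped group sits on the ring carbon para to C5, on both sides of each reaction. That carbon is neither an atom whose bonds change nor a neighbour of one; the group is further off, across the ring.

Only the kind of energy changes; level and medium stay B3LYP-D3(BJ)/def2-SVP and the gas phase; a difference of 1.0 kcal/mol or less is too close to call; above that, the lower reaction energy is the more negative or less positive one; one definition serves both members: right-hand side less left-hand side, taken between the reactant and the product, each at its lowest located minimum; reactants and products keep the structures optimised at B3LYP-D3(BJ)/def2-SVP, where their harmonic frequencies are computed as well; a molecule's zero-point-corrected energy takes in, beside the electronic energy, the energy that its harmonic vibrations keep at absolute zero.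

The reaction energies in electronic energy are -22.0 kcal/mol (the acetoxy member) and -19.8 kcal/mol (the nitro member); the acetoxy member's reaction energy is the lower of the two, by 2.2 kcal/mol.

The acetoxy member's reaction energy in the zero-point-corrected energy amounts to -21.6 kcal/mol, the nitro member's to -19.5 kcal/mol; the difference comes to 2.1 kcal/mol, and the lower value belongs to the acetoxy member.

Subtracting the acetoxy member's reaction energy from the nitro member's gives the energy of a formal exchange: the nitro member's reaction forwards, the acetoxy member's backwards.

From electronic energy to the zero-point-corrected energy, +0.4 kcal/mol is the shift of the acetoxy member's reaction energy and +0.3 kcal/mol that of the nitro member's; that takes the difference from +2.2 kcal/mol to +2.1 kcal/mol: a change of 0.1 kcal/mol.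

For this class the count runs over 178 pairs, which draw on 132 reactions: this change of the kind of energy shifts a reaction energy by 0.6 kcal/mol and the difference within a pair by 0.1 kcal/mol, median sizes; in eight pairs out of ten the difference changes by at most 0.2 kcal/mol; of 67 pairs with a lower member in electronic energy, that member is still the lower in the zero-point-corrected energy in 63, the other one in none, and the call is too close in 4; this pair was itself counted for the class.

In the case of one more pair from this class, take the difference as it stands in electronic energy and use that value in the zero-point-corrected energy: eight pairs out of ten stay within 0.2 kcal/mol; the lower member stays the lower in 63 of 67 pairs that can be ranked; single reaction energies are shifted at least twice as much, 0.6 kcal/mol against 0.1 kcal/mol in the median; what is measured is the change of the kind of energy, not the error of the harmonic treatment.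

Held against that rule, this pair's difference changes by 0.1 kcal/mol, within the rule's 0.2 kcal/mol; the ranking is the same both times: the acetoxy member lies lower in electronic energy and in the zero-point-corrected energy.

How often such an estimate holds was counted on some computed cases of the class; for further cases it may hold less often.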